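`C[C:7](=[C:3]=O)/[CH:2]=[CH:4]/N`

In the open-chain reactant a methyl group sits on C7 and an amino group on C4, and the reaction as drawn is `C[C:7](=[C:3]=O)/[CH:2]=[CH:4]/N>>C[C:7]1=[CH:2][CH:4](N)[C:3]1=O`. Sorted by what happens to the bonds, this step stands with steps that start from one molecule, from a public data set, recomputed at one level, in which likewise a carbon-carbon bond forms, a carbon-carbon single bond becomes a double bond and two carbon-carbon double bonds become single bonds. The sorting looks at the changing bonds and at which of them share an atom, at nothing beyond in the molecule; the members hold up to 10 non-hydrogen atoms. The reactant `C[C:7](=[C:3]=O)/[CH:2]=[CH:4]/N` is a ketene: C3 bears no hydrogen, carries the oxygen atom through one double bond and is joined to C7 through another. C7 is singly bonded to C2, and C2 and C4, each with one hydrogen, share a double bond. The new bond C4-C3 forms between the carbon that bears the amino group and the ketene carbon that bears the oxygen. C7-C3 drops to a single bond, C2-C4 drops to a single bond, and C7-C2 rises to a double bond. At the saddle point the reacting atoms form a ring of four atoms. The product `C[C:7]1=[CH:2][CH:4](N)[C:3]1=O` is a cyclobutenone with a new ring of four carbon atoms. In it C3 is a ring carbonyl carbon, C4 is a saturated carbon with the amino group and one hydrogen, and C7 and C2 share the ring's double bond, with the methyl group on C7 and one hydrogen on C2. The two barriers are taken from the minimum at the reactant end of the path; one level serves throughout, B3LYP-D3(BJ)/def2-SVP in the gas phase, for geometries and harmonic frequencies too; in this class one molecule passes through the saddle point. Vibrations keep half a quantum each even at absolute zero: the zero-point energy; its change on the way to the saddle point goes into the barrier. This step's barrier is 24.0 kcal/mol in electronic energy and 23.2 kcal/mol with zero-point energy: a correction of -0.8 kcal/mol. 344 steps of the class are counted: their median correction is -1.3 kcal/mol, and four of five run from -1.8 kcal/mol to -0.8 kcal/mol; this step's correction lies at the upper end of that range. For a further step of the class: its electronic barrier less 1.3 kcal/mol, margin 0.5 kcal/mol: enough in at least four of five counted steps. For this step the median correction gives 22.7 kcal/mol, the computed barrier 23.2 kcal/mol: a gap of 0.5 kcal/mol, inside the margin.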